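In the alkene `CC/[CH:10]=[CH:6]/C=O`, C10 carries an ethyl group and one hydrogen, while C6 carries an aldehyde group and one hydrogen. The carbon-carbon double bond C10-C6 therefore stands directly beside the carbonyl of the aldehyde, and the ethyl and aldehyde groups are drawn trans across it. In the peracid `C[C:1](=[O:8])[O:4][OH:9]`, C1 carries a methyl group, a doubly bonded O8 and a singly bonded O4. O4 is linked in turn to O9, and O9 carries H9. The reaction as drawn is `CC/[CH:10]=[CH:6]/C=O.C[C:1](=[O:8])[O:4][OH:9]>>CC[C@H:10]1[C@H:6](C=O)[O:9]1.C[C:1]([OH:8])=[O:4]`. The step drawn here, read from left to right, is an epoxidation of an alkene by a peracid (the Prilezhaev reaction).

Of the three oxygens of the peracid, O9 is the one that passes to the alkene. It ends up bonded to both alkene carbons: C10-O9 forms and C6-O9 forms, so a three-membered ring of C10, C6 and O9 closes. Within that ring, C10-C6 drops to a single bond. The ethyl group stays on C10 and the aldehyde group stays on C6, each carbon keeps its hydrogen, and the aldehyde group is drawn alike on both sides of the reaction. The product of this part of the change is the epoxide `CC[C@@H]1O[C@H]1C=O`.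

On the peracid side, O9 parts from both of its former neighbours: O9-H9 breaks and O9-O4 breaks. The hydrogen H9 goes to the carbonyl oxygen O8, where H9-O8 forms, and C1-O8 drops to a single bond. O4, singly bonded to C1 on the left of the reaction, becomes the carbonyl oxygen on the right, as O4-C1 rises to a double bond. The two oxygens on C1 thus exchange their roles, and the methyl group stays where it was. What remains of the peracid is the carboxylic acid `CC(=O)O`. Counted over the whole step as drawn, three bonds form, two bonds break, and three further bonds change their order, all in the same step.

Counted from the complex of the two partners, the energies are electronic, at B3LYP-D3(BJ)/def2-SVP in the gas phase; how far a bond has come is measured by the share made of its change in Wiberg bond order from end to end of the path. The barrier comes to 20.1 kcal/mol, the reaction energy to -49.9 kcal/mol. The saddle point has C10-O9 at 1.90 Å (bond order 0.39), C6-O9 at 2.17 Å (bond order 0.27), H9-O8 at 1.58 Å (bond order 0.17), O9-H9 at 1.02 Å (bond order 0.69) and O9-O4 at 1.83 Å (bond order 0.52). At the saddle point the several forming and breaking bonds have come 30% of their way on the mean; its class, 120 steps computed alike, has a median of 28%, with eight of ten from 23% to 32%: this step lies inside that span. Halved at the median of their reaction energies, -52.6 kcal/mol, these steps show a median of 27% at the saddle points of the more downhill half and of 29% in the other half: in this class the bonds have come less far at the saddle points of the more downhill steps; this step is of the less downhill half. Taken class by class, 87 classes computed alike: the classes' saddle points lie at a median of 27% in the third with the most downhill median reaction energies (-107.9 kcal/mol to -31.5 kcal/mol), 39% in the middle third, 51% in the third at the uphill end (-9.5 kcal/mol to +39.7 kcal/mol); this step's class, at -52.6 kcal/mol, belongs to the first third; for related steps textbooks know this direction, the more downhill the earlier the saddle point, as the Hammond postulate. Eight of ten or more of the steps of this step's class keep within 5 points of its median; allow for as much on a next step of the class; less far the more downhill that next step is.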